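`O=C(C[CH2:9][N+:5]#[C-:1])C(F)(F)F>>O=C(C[CH2:9][C:1]#[N:5])C(F)(F)F`

`C1CCC(C[CH2:9][N+:5]#[C-:1])C1>>C1CCC(C[CH2:9][C:1]#[N:5])C1`

The two reactions drawn here belong to one class: read from left to right, each is a rearrangement of an isocyanide to a nitrile.

Both reactions share one reacting core. In the trifluoroacetyl member and in the cyclopentyl member alike, an isocyano group stands at the end of a two-carbon chain: the methylene carbon C9 carries N5, N5 is triple-bonded to the terminal carbon C1, and the drawing places a positive formal charge on N5 and a negative one on C1. One bond forms and one breaks: C9-C1 forms and C9-N5 breaks. C1 and N5 stay bonded to each other, and in each product N5 is the terminal atom, with both formal charges gone. Beyond C9 lies a second methylene carbon, unlabelled and drawn alike on both sides of each reaction. The one group that differs is attached to this carbon, and it is bonded to none of C9, N5 and C1. In the trifluoroacetyl member, that group is a carbonyl carbon double-bonded to oxygen and bearing a trifluoromethyl group. In the cyclopentyl member, it is a saturated five-membered carbon ring, joined through one ring carbon. The products are nitriles, a trifluoromethyl ketone and a cyclopentane respectively, each carrying the cyano group at the end of its chain.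

Every barrier below is an electronic energy at B3LYP-D3(BJ)/def2-SVP; both media use one set of geometries, optimised in the gas phase; a barrier means, for both members, the height above the reactant at its lowest located minimum; at 1.0 kcal/mol or less a gap counts as too close to call.

For the trifluoroacetyl member the barrier in the gas phase is 43.9 kcal/mol, for the cyclopentyl member it is 43.1 kcal/mol; at 0.8 kcal/mol apart the two are too close to call.

In a conductor-like polarizable continuum model of toluene the calculation gives 44.5 kcal/mol for the trifluoroacetyl member and 43.4 kcal/mol for the cyclopentyl member: the two lie 1.1 kcal/mol apart, and the cyclopentyl member has the lower barrier.

Between the gas phase and the conductor-like model of toluene the two barriers move by +0.6 kcal/mol (the trifluoroacetyl member) and +0.3 kcal/mol (the cyclopentyl member); taken as the cyclopentyl member's barrier less the trifluoroacetyl member's, the gap is -0.8 kcal/mol in the gas phase and -1.1 kcal/mol in the conductor-like model of toluene, a move of 0.3 kcal/mol.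

With 134 pairs of 132 reactions of this class counted, the median size of a barrier's move is 0.3 kcal/mol, that of a gap's move 0.1 kcal/mol; 0.2 kcal/mol or less is the move of eight gaps in ten; taken over the 17 pairs whose gap is called in the gas phase: the same order in the conductor-like model of toluene in 11, the other order in none, too close to call in 6; the class's count takes in this pair too.

If a further pair of this class is in question, what the gap is in the gas phase serves as the estimate in the conductor-like model of toluene, and eight of ten stay within 0.2 kcal/mol of that; a single barrier is another matter: its median move, 0.3 kcal/mol, is at least twice the gap's, 0.1 kcal/mol; how true the continuum model is lies outside these numbers.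

The gap of this pair moves by 0.3 kcal/mol, which lies beyond the 0.2 kcal/mol that covers eight cases of ten; in the gas phase the two are too close to call; in the conductor-like model of toluene the cyclopentyl member has the lower barrier.

How often such an estimate holds was counted on some computed cases of the class; for further cases it may hold less often.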